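The forecaster saw the structures and the changing bonds but no number of the calculation. The step runs `FC(F)(F)Oc1c[n:1][c:2]([N:6]=[N+:7]=[N-:3])cn1>>FC(F)(F)Oc1c[n:1]2[n:3][n:7][n:6][c:2]2cn1`. As drawn, from left to right, this step is an azide-tetrazole ring closure. Read as a chemist reads a drawing, the left side is a six-membered ring with two nitrogens. It carries the azide on C2 through N6, and N3 is the free end of that chain. N1 is the ring nitrogen bonded to C2. The trifluoromethoxy group sits on the ring carbon across from C2. One bond forms, N1-N3, and a five-membered ring closes through N1, C2, N6, N7 and N3. Worth watching as well are C2-N6 and N7-N3. A chemist planning around this compound wants three answers: how high the climb is, how long the new bond is at the top, and where the top stands between the two ends.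

The forecaster reasoned that the lone pair on N1 would act as the internal nucleophile and that N3 would be the electrophilic acceptor. It reasoned that the second ring nitrogen and the trifluoromethoxy group would make N1 a weaker donor and slightly raise the barrier. The forecaster thought that turning N3 toward N1 would cost little. It assumed that the entropic penalty would be small for a ring closure this well preorganized. The forecaster expected concerted reorganization of the pi electrons to hold the barrier back. The forecaster concluded with a single figure for the barrier. The forecaster pictured the azide already partly bent at the transition state. It reasoned that the N1-N3 distance there would lie about midway between the open chain and the finished ring. The forecaster concluded that the transition state would be central.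

The calculation now takes over, and energies come first. Unless something else is named, an energy here is a free energy (low modes after Grimme, 1 M) at ωB97M-V/def2-TZVP on geometries from B3LYP-D3(BJ)/def2-SVP in the gas phase, and a barrier is counted from the reactant at its lowest located minimum. For the climb from the azide to the transition state, the calculation gives a 22.9 kcal/mol barrier in free energy (low modes after Grimme, 1 M) above the reactant at its lowest located minimum at ωB97M-V/def2-TZVP//B3LYP-D3(BJ)/def2-SVP in the gas phase. The blind forecast of 23.0 kcal/mol for the barrier in free energy (low modes after Grimme, 1 M) above the reactant at its lowest located minimum at ωB97M-V/def2-TZVP//B3LYP-D3(BJ)/def2-SVP in the gas phase lies 0.1 kcal/mol over the calculated value and counts as a hit. For the closed ring, the optimised structures lead to a reaction energy in free energy (low modes after Grimme, 1 M) between the separate, relaxed molecules of the two sides at ωB97M-V/def2-TZVP//B3LYP-D3(BJ)/def2-SVP in the gas phase that comes to 1.7 kcal/mol.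

Next comes the new bond. The optimised transition state has N1-N3 at 1.91 Å at the transition state. The forecast of 1.95 Å for N1-N3 is 0.04 Å longer than the calculated value and counts as a hit. In the finished ring the calculation has N1-N3 at 1.34 Å at the product end of the path.

Now the bonds themselves. The bond orders are of Wiberg's kind, in the IAO basis and the charges are IAO charges, at B3LYP-D3(BJ)/def2-SVP. The closing ring carries an N1-N3 bond order of 0.51 at the transition state, a C2-N6 bond order of 1.21 and an N7-N3 bond order of 2.05. N1-N3 has made 40% of its change in bond order. The blind forecast that the transition state would be central holds: this is a central transition state.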